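The bonds to be made in `O=C1CC[N+:9](=[CH2:6])[N-:2]1.C[N:4]=[CH2:5]>>C[N:4]1[N:2]2C(=O)CC[N:9]2[CH2:6][CH2:5]1` are C6-C5 and N2-N4. Nothing drawn on the left has to come apart completely. C6-N9 drops to a single bond, and C5-N4 drops to a single bond. The step drawn here, read from left to right, is a 1,3-dipolar cycloaddition of an azomethine imine to an imine. This way round is computed here as a rival to the other one; whether partners of these two kinds take it in an experiment is not said here.

Look at the two partners. In the first, C6 is a methylene end on N9, which carries the positive charge. N9 stands in a five-membered ring beside N2, which carries the negative charge. In the second, N4 bears the methyl group and C5 is the methylene end. The product has two five-membered rings that share N2-N9.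

The saddle point of this step was found at B3LYP-D3(BJ)/def2-SVP, and the minima on both sides were optimised at that same level. At the saddle point the reacting atoms form a ring of five atoms, exo. Anyone reading a barrier in a paper sees one figure with one level beside it. What does each other level do to the barrier of this one saddle point? And what reaction energy does each level give?

One thing to fix before any energy: unless something else is named, an energy here is an electronic energy at B3LYP-D3(BJ)/def2-SVP in the gas phase, and a barrier is counted from the separated molecules. Every other level is a single point on those same geometries. The opening pair of levels shares one functional: going from B3LYP-D3(BJ)/def2-SVP to B3LYP/6-31G(d)//B3LYP-D3(BJ)/def2-SVP, in electronic energy in the gas phase, raises the barrier, counted from the separated molecules, by 6.6 kcal/mol, and going from B3LYP-D3(BJ)/def2-SVP to B3LYP/def2-SVP//B3LYP-D3(BJ)/def2-SVP, in electronic energy in the gas phase, raises the barrier, counted from the separated molecules, by 7.0 kcal/mol. Another functional comes next: going from B3LYP-D3(BJ)/def2-SVP to M06-2X/6-31G(d)//B3LYP-D3(BJ)/def2-SVP, in electronic energy in the gas phase, raises the barrier, counted from the separated molecules, by 1.7 kcal/mol. The final pair again shares one functional: going from B3LYP-D3(BJ)/def2-SVP to ωB97X-D/def2-SVP//B3LYP-D3(BJ)/def2-SVP, in electronic energy in the gas phase, raises the barrier, counted from the separated molecules, by 1.6 kcal/mol, and going from B3LYP-D3(BJ)/def2-SVP to ωB97X-D/def2-TZVP//B3LYP-D3(BJ)/def2-SVP, in electronic energy in the gas phase, raises the barrier, counted from the separated molecules, by 6.5 kcal/mol.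

How high does the step stand at each level, then? In the calculation, the barrier in electronic energy above the separated molecules in the gas phase, always with the saddle point and the minima on both sides as optimised at B3LYP-D3(BJ)/def2-SVP, comes to 9.6 kcal/mol at B3LYP-D3(BJ)/def2-SVP, 16.2 kcal/mol at B3LYP/6-31G(d), 16.6 kcal/mol at B3LYP/def2-SVP, 11.3 kcal/mol at M06-2X/6-31G(d), 11.2 kcal/mol at ωB97X-D/def2-SVP and 16.1 kcal/mol at ωB97X-D/def2-TZVP.

Now the other end of the step, with the two sides compared as separate molecules. The geometry's own level gives a -17.3 kcal/mol reaction energy in electronic energy between the separate, relaxed molecules of the two sides at B3LYP-D3(BJ)/def2-SVP in the gas phase. The opening pair of single points gives a -9.1 kcal/mol reaction energy in electronic energy between the separate, relaxed molecules of the two sides at B3LYP/6-31G(d)//B3LYP-D3(BJ)/def2-SVP in the gas phase and a -10.5 kcal/mol reaction energy in electronic energy between the separate, relaxed molecules of the two sides at B3LYP/def2-SVP//B3LYP-D3(BJ)/def2-SVP in the gas phase. Next comes a -22.7 kcal/mol reaction energy in electronic energy between the separate, relaxed molecules of the two sides at M06-2X/6-31G(d)//B3LYP-D3(BJ)/def2-SVP in the gas phase. The final pair of levels gives a -25.7 kcal/mol reaction energy in electronic energy between the separate, relaxed molecules of the two sides at ωB97X-D/def2-SVP//B3LYP-D3(BJ)/def2-SVP in the gas phase and a -17.5 kcal/mol reaction energy in electronic energy between the separate, relaxed molecules of the two sides at ωB97X-D/def2-TZVP//B3LYP-D3(BJ)/def2-SVP in the gas phase.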